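`O=[S@:1]1[CH2:3][C:4](c2ccc(Br)cc2)=[CH:8][CH2:7][O:6]1>>O=[S:1]=[O:6].Brc1ccc([C:4](=[CH2:3])[CH:8]=[CH2:7])cc1`

`O=[S@@:1]1[CH2:3][CH:4]=[CH:8][CH2:7][O:6]1>>O=[S:1]=[O:6].[CH2:3]=[CH:4][CH:8]=[CH2:7]`

One class holds both reactions shown: taken from left to right as drawn, either one is a retro-hetero-Diels-Alder loss of sulfur dioxide from a sultine to a diene.

One group separates the two structures: C4 bears a 4-bromophenyl group in the 4-bromophenyl member and a hydrogen atom in the hydrogen member. The left-hand side of each reaction is a single molecule, a six-membered ring of S1, C3, C4, C8, C7 and O6, with a further oxygen atom doubly bonded to S1 and a double bond between C4 and C8. The right-hand side holds two molecules: sulfur dioxide, made up of S1, O6 and that further oxygen atom, and an open chain of C3, C4, C8 and C7 with two double bonds. C3-S1 breaks and C7-O6 breaks. C3-C4 rises to a double bond, C8-C7 rises to a double bond, O6-S1 rises to a double bond, and C4-C8 drops to a single bond. On both sides the changed group sits directly on C4, an atom whose bonds change: on the left-hand side a ring atom between C3 and C8, on the right-hand side an inner carbon of the chain, bonded to C3 and C8. In the 4-bromophenyl member the bromine atom lies further off, at the benzene ring position opposite the bond to C4.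

For both members the reaction energy is taken between the separate, relaxed molecules of the two sides, right-hand side less left-hand side; the same structures, those optimised in the gas phase, are used in both media; which member has the lower, that is the more negative, reaction energy is said only for differences above 1.0 kcal/mol; the level B3LYP-D3(BJ)/def2-SVP and electronic energy are common to the four reaction energies. In the gas phase the 4-bromophenyl member shows a reaction energy of 16.2 kcal/mol, the hydrogen member one of 14.4 kcal/mol; the hydrogen member's reaction energy is the lower of the two, by 1.8 kcal/mol. The reaction energies in a conductor-like polarizable continuum model of acetonitrile are 17.7 kcal/mol (the 4-bromophenyl member) and 15.5 kcal/mol (the hydrogen member), so that the hydrogen member lies 2.2 kcal/mol lower. Subtracting the 4-bromophenyl member's reaction energy from the hydrogen member's gives the energy of a formal exchange: the hydrogen member's reaction forwards, the 4-bromophenyl member's backwards. As the medium changes, the 4-bromophenyl member's reaction energy shifts by +1.5 kcal/mol, the hydrogen member's by +1.1 kcal/mol; with its sign, the difference is -1.8 kcal/mol before and -2.2 kcal/mol after the change, 0.4 kcal/mol apart. From 221 reactions of this class 240 pairs were formed and counted: the median shift of a reaction energy is 0.6 kcal/mol in size, the median change of a difference 0.3 kcal/mol; eight in ten differences change by 0.7 kcal/mol or less; of 132 pairs with a lower member in the gas phase, that member is still the lower in the conductor-like model of acetonitrile in 120, the other one in none, and the call is too close in 12; this pair is part of that count. For a pair of the class that was not counted, the difference in the gas phase is kept as the estimate in the conductor-like model of acetonitrile, with 0.7 kcal/mol either way covering eight cases out of ten; in 120 of the 132 ranked pairs the lower member stays the same; single reaction energies are shifted at least twice as much, 0.6 kcal/mol against 0.3 kcal/mol in the median; agreement between the two settings is counted; the accuracy of the continuum model is a separate matter. For this pair the rule is off by 0.4 kcal/mol, a miss within the 0.7 kcal/mol that covers eight pairs in ten; in the gas phase as in the conductor-like model of acetonitrile, the lower reaction energy belongs to the hydrogen member.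

How often such an estimate holds was counted on some computed cases of the class; for further cases it may hold less often.

A basis as small as def2-SVP describes oxidised sulfur poorly. The gas-phase reaction energies are better taken from ωB97M-V/def2-TZVP, which on the same geometries gives +9.9 kcal/mol for the 4-bromophenyl member and +8.8 kcal/mol for the hydrogen member.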